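The drawing comes first: `C=C[N:8]=[N+:5]=[N-:4].CCO[C:1](C)=[CH2:3]>>C=C[N:8]1[N:5]=[N:4][C@@:1](C)(OCC)[CH2:3]1`. N8 carries the vinyl group, and N4 is the free end of the azide. C1 carries a methyl and an ethoxy group, and C3 is a methylene end. Two bonds must form, N8-C3 and N4-C1, and the product holds a five-membered ring.

As drawn, from left to right, this step is a 1,3-dipolar cycloaddition of an azide to an alkene.

What should this pairing cost? The forecaster reasoned that C3 would be the nucleophilic end of the alkene. It reasoned that N4 should match best with C3. It expected the path as drawn to run against that polarity. It thought that C1 would accept a nitrogen poorly because it would already carry two groups. It expected a later transition state and a barrier above that of an azide with an unsubstituted terminal alkene. For the overall energy, the forecaster reasoned that trading two pi bonds for two new sigma bonds should pay strongly. It expected the new ring and the new quaternary carbon to give some of that back. It expected a clearly downhill reaction in the end.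

Before any figure can be trusted, its terms have to be fixed: the level is ωB97M-V/def2-TZVP//B3LYP-D3(BJ)/def2-SVP in the gas phase, the energies are given in electronic energy and a barrier is counted from the separated molecules, unless something else is named. The saddle point then lies at a barrier of 25.9 kcal/mol in electronic energy above the separated molecules at ωB97M-V/def2-TZVP//B3LYP-D3(BJ)/def2-SVP in the gas phase. The blind forecast of 23.0 kcal/mol for the barrier in electronic energy above the separated molecules at ωB97M-V/def2-TZVP//B3LYP-D3(BJ)/def2-SVP in the gas phase was 2.9 kcal/mol too low.

Is that the only figure that deserves the name of barrier? Zero-point energy is the first thing to ask about, and with it the calculation has a barrier of 26.7 kcal/mol in electronic energy with zero-point energy above the separated molecules at ωB97M-V/def2-TZVP//B3LYP-D3(BJ)/def2-SVP in the gas phase. Enthalpy comes next, with a barrier of 26.2 kcal/mol in enthalpy above the separated molecules at ωB97M-V/def2-TZVP//B3LYP-D3(BJ)/def2-SVP in the gas phase. Free energy brings a barrier of 39.1 kcal/mol in free energy (harmonic, 1 atm) above the separated molecules at ωB97M-V/def2-TZVP//B3LYP-D3(BJ)/def2-SVP in the gas phase.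

How far can the softest vibrations be trusted as harmonic? The treatment of low modes after Grimme lets each vibration's entropy lie between that of a harmonic oscillator and that of a free rotor, closer to the rotor the softer the vibration, while zero-point energy and enthalpy stay harmonic. That treatment gives a barrier of 39.9 kcal/mol in free energy (low modes after Grimme, 1 atm) above the separated molecules at ωB97M-V/def2-TZVP//B3LYP-D3(BJ)/def2-SVP in the gas phase. The standard state remains to be examined, and it brings a barrier of 37.2 kcal/mol in free energy (harmonic, 1 M) above the separated molecules at ωB97M-V/def2-TZVP//B3LYP-D3(BJ)/def2-SVP in the gas phase and a barrier of 38.0 kcal/mol in free energy (low modes after Grimme, 1 M) above the separated molecules at ωB97M-V/def2-TZVP//B3LYP-D3(BJ)/def2-SVP in the gas phase.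

Are the separated molecules the right zero at all? The two partners also form a complex, and from that minimum the calculation has a barrier of 30.0 kcal/mol in electronic energy above the complex of the two partners at ωB97M-V/def2-TZVP//B3LYP-D3(BJ)/def2-SVP in the gas phase. From the same complex, free energy brings a barrier of 32.9 kcal/mol in free energy (harmonic, 1 atm) above the complex of the two partners at ωB97M-V/def2-TZVP//B3LYP-D3(BJ)/def2-SVP in the gas phase. And how far apart do the two zeros lie at the geometry's own level? Counted from the complex of the two partners the barrier in electronic energy at B3LYP-D3(BJ)/def2-SVP in the gas phase is 5.6 kcal/mol higher than counted from the separated molecules. Keep basis-set superposition in mind: with a double-zeta basis, partners that sit close use each other's basis functions, so the complex and the saddle point both come out a few kcal/mol too low relative to the separated molecules.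

Where does the step lead? The path first shows a reaction energy of -18.9 kcal/mol in electronic energy between the minima at the two ends of the path at B3LYP-D3(BJ)/def2-SVP in the gas phase. A second count shows a reaction energy of -23.3 kcal/mol in electronic energy between the minima at the two ends of the path at ωB97M-V/def2-TZVP//B3LYP-D3(BJ)/def2-SVP in the gas phase. The two sides, taken apart, show a reaction energy of -30.4 kcal/mol in electronic energy between the separate, relaxed molecules of the two sides at ωB97M-V/def2-TZVP//B3LYP-D3(BJ)/def2-SVP in the gas phase. The blind forecast of -29.0 kcal/mol for the reaction energy in electronic energy between the separate, relaxed molecules of the two sides at ωB97M-V/def2-TZVP//B3LYP-D3(BJ)/def2-SVP in the gas phase was 1.4 kcal/mol too high, which counts as a hit.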